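`C[C:2](=[CH2:8])[C:9](F)=[CH2:3].C[CH:4]=[O:5]>>C[C:2]1=[C:9](F)[CH2:3][O:5][C@H:4](C)[CH2:8]1`

`C[C:2](=[CH2:8])[C:9](F)=[CH2:3].C1CC1[CH:4]=[O:5]>>C[C:2]1=[C:9](F)[CH2:3][O:5][C@@H:4](C2CC2)[CH2:8]1`

The pair shown is made of two reactions of a single class: from left to right as drawn, a hetero-Diels-Alder reaction of a diene with a heterodienophile each time.

Both reactions start from one and the same diene: C8 is double-bonded to C2, which carries a methyl group, and C3 is double-bonded to C9, which carries the fluorine. On the left-hand side, this diene stands beside an aldehyde with a double bond C4-O5, and the two partners share no bond. On the right-hand side of each reaction stands a single molecule, a six-membered ring running through C2, C9, C3, O5, C4 and C8. The drawing is alike for both members in what it changes. C8-C4 and C3-O5 are the two new bonds. C4-O5, C8-C2 and C9-C3 each drop to a single bond, and C2-C9 rises to a double bond. The one group that is changed stands on C4: a methyl group in the methyl member, a cyclopropyl group in the cyclopropyl member. It sits directly on an atom whose bonds change, on each side of the reaction: on the left on the aldehyde carbon, on the right on the ring carbon between O5 and C8.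

Two reaction energies within 1.0 kcal/mol of each other are too close to call; otherwise the more negative one is named as the lower; a reaction energy is, for both members, the difference between the separate, relaxed molecules of the two sides, left-hand side subtracted from right-hand side; what is compared throughout is the electronic reaction energy at B3LYP-D3(BJ)/def2-SVP; the four numbers rest on the structures optimised in the gas phase.

The reaction energies in the gas phase are -26.3 kcal/mol (the methyl member) and -22.7 kcal/mol (the cyclopropyl member); the methyl member's reaction energy is the lower of the two, by 3.6 kcal/mol.

In a conductor-like polarizable continuum model of toluene the methyl member shows a reaction energy of -24.7 kcal/mol, the cyclopropyl member one of -21.5 kcal/mol; the two differ by 3.2 kcal/mol, with the methyl member the lower.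

The difference, the cyclopropyl member's reaction energy less the methyl member's, is what a formal exchange would cost or give: the cyclopropyl member's reaction forwards together with the methyl member's backwards.

As the medium changes, the methyl member's reaction energy shifts by +1.6 kcal/mol, the cyclopropyl member's by +1.2 kcal/mol; the difference reads +3.6 kcal/mol in the gas phase and +3.2 kcal/mol in the conductor-like model of toluene and so changes by 0.4 kcal/mol.

For 479 pairs from 470 reactions of the class, the median shift of a reaction energy is 1.1 kcal/mol in size, the median change of a difference 0.3 kcal/mol; eight in ten differences change by 0.7 kcal/mol or less; ranking is possible in the gas phase for 337 pairs: in the conductor-like model of toluene the ranking comes out the same in 324, opposite in none, too close to call in 13; this pair is part of that count.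

In the case of one more pair from this class, the difference in the gas phase is kept as the estimate in the conductor-like model of toluene, with 0.7 kcal/mol either way covering eight cases out of ten; of the 337 ranked pairs the ranking survives in 324; single reaction energies are shifted at least twice as much, 1.1 kcal/mol against 0.3 kcal/mol in the median; the 0.7 kcal/mol reflects how the differences scatter, not how accurate the continuum model is.

This pair: a change of 0.4 kcal/mol in the difference, within the 0.7 kcal/mol that covers eight pairs in ten; the ranking is the same both times: the methyl member lies lower in the gas phase and in the conductor-like model of toluene.

How often such an estimate holds was counted on some computed cases of the class; for further cases it may hold less often.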